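Which groups sit on or next to the reacting atoms? The reaction as drawn is `COC(=O)C[C:2]#[N+:4][S-:8].COC(=O)[CH:5]=[CH2:3]>>COC(=O)C[C:2]1=[N:4][S:8][C@@H:5](C(=O)OC)[CH2:3]1`.

What does the first molecule carry? In `COC(=O)C[C:2]#[N+:4][S-:8]`, C2 is joined by a triple bond to N4, and N4 is joined to the terminal sulfur S8. N4 carries a formal positive charge and S8 a formal negative charge. The sole substituent on C2 is a methylene group, and that methylene bears a methyl ester group. The ester group therefore stands next to C2 and is separated from it by one carbon. S8 carries nothing beyond its bond to N4.

What does the second molecule carry? In `[CH2:3]=[CH:5]C(=O)OC`, C3 and C5 are joined by a double bond. C5 bears one hydrogen and a methyl ester group, whose carbonyl carbon is bonded directly to C5. C3 is a methylene end with two hydrogens and no other group.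

What kind of step is this?

As drawn, from left to right, this step is a 1,3-dipolar cycloaddition of a nitrile sulfide to an alkene.

Which new bonds appear? Two bonds form: C2-C3 joins the nitrile carbon to the methylene end of the alkene, and S8-C5 joins the sulfur to the alkene carbon that bears the ester group.

What becomes of the bonds already present? C3-C5 drops to a single bond. C2-N4, a triple bond in the reactant, is drawn as a double bond in the product. The nitrogen-sulfur link stays in place, and no bond breaks as drawn.

What does the product look like? In `COC(=O)C[C:2]1=[N:4][S:8][C@@H:5](C(=O)OC)[CH2:3]1`, the atoms C2, N4, S8, C5 and C3 make up a five-membered ring, and no formal charge remains on nitrogen or sulfur. C2 keeps its methylene side chain with the methyl ester group. C3 is now a ring methylene between C2 and C5. C5 keeps its hydrogen and its ester group, and it is drawn as a stereocentre next to S8.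

What shape does the transition state of this step take? The calculation locates it with the carbonyl of the ester group on C5 turned s-cis to the reacting C3-C5 double bond.

Energies are electronic, at B3LYP-D3(BJ)/def2-SVP in the gas phase, counted from the complex of the two partners; how far a bond has come means the share made of its change in Wiberg bond order between the path's two ends. 9.3 kcal/mol is the barrier, -35.7 kcal/mol the reaction energy. At the saddle point C2-C3 measures 2.21 Å (bond order 0.29) and S8-C5 measures 2.83 Å (bond order 0.20). 25%: so far, on the mean, the two forming bonds have come at the saddle point; over 410 steps of the class, computed alike, the median is 27%, and the middle eight tenths run from 22% to 32%: this step lies inside that span. Up to a reaction energy of -33.6 kcal/mol, their median, these steps make up the more downhill half, with saddle points at a median of 26%; the other half at 29%: in this class the bonds have come less far at the saddle points of the more downhill steps; this step is of the more downhill half. Three classes computed alike, in the order of their median reaction energies, each with that median and with the median of how far the bonds have come at its saddle points: this step's own class, 410 steps: -33.6 kcal/mol, 27%; 90 steps of the kind a Wolff rearrangement: -23.2 kcal/mol, 40%; 49 steps of the kind a loss of carbon monoxide from a pyrrole-2,3-dione to an imidoylketene: +39.7 kcal/mol, 75%. On a next step of this step's class allow for 5 points to either side of the class's median: eight of ten or more of its steps lie within that; less far the more downhill that next step is. For steps of this kind the more reliable ωB97M-V/def2-TZVP puts the reaction energy about 10 kcal/mol lower than B3LYP-D3(BJ)/def2-SVP does, which would make it about -46 kcal/mol for this step. At ωB97M-V/def2-TZVP the median reaction energy for this step's class would be about -44 kcal/mol in place of -33.6 kcal/mol. At ωB97M-V/def2-TZVP the median reaction energy for the Wolff rearrangement would be about -33 kcal/mol in place of -23.2 kcal/mol. At ωB97M-V/def2-TZVP the median reaction energy for the loss of carbon monoxide from a pyrrole-2,3-dione to an imidoylketene would be about +31 kcal/mol in place of +39.7 kcal/mol.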